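`CCC[C:9]#[N+:2][N-:3][CH:6]=[CH2:7]`

C9-C7 is the one bond you have to make, and you have to break none outright, in `CCC[C:9]#[N+:2][N-:3][CH:6]=[CH2:7]>>CCC[C:9]1=[N:2][N:3]=[CH:6][CH2:7]1`. As drawn, from left to right, this step is a 1,5-electrocyclisation of an N-vinyl nitrile imine.

What are you looking at on the left? An open chain, with no ring anywhere. Read it from the propyl end. The propyl chain stands on C9, and C9 carries a triple bond to N2. N2 bears the formal plus charge. N2 is joined by a single bond to N3, which bears the formal minus charge. N3 is joined by a single bond to C6, and C6 carries one hydrogen and a double bond to C7, the methylene end of the chain, with its two hydrogens. So five atoms stand in a row, C9, N2, N3, C6 and C7, and the two ends of that row are C9 and C7.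

What has to happen to those five atoms? C9-C7 forms, and it joins the two ends of the row. C9-N2 drops from a triple bond to a double bond. C6-C7 drops to a single bond. N3-C6 rises to a double bond. And N2-N3? It is drawn as a single bond on both sides of the arrow.

What is new on the right? A five-membered ring, closed by C9-C7, with no formal charge left on N2 or N3. C9 now bears the propyl chain, the double bond to N2 and the new bond to C7. C6 bears its one hydrogen and the double bond to N3. C7 is a ring methylene between C6 and C9.

Geometries from B3LYP-D3(BJ)/def2-SVP; on them electronic energies in the gas phase, barriers from the reactant at its lowest located minimum. From B3LYP-D3(BJ)/def2-SVP to ωB97M-V/def2-TZVP this step's barrier goes from 18.6 kcal/mol to 14.7 kcal/mol: by -3.9 kcal/mol. Of its class 100 steps are computed alike: for them that move has a median of -3.4 kcal/mol, and eight of ten lie between -4.6 kcal/mol and -2.9 kcal/mol: this step lies inside that span. A next step of this class computed alike: its barrier at B3LYP-D3(BJ)/def2-SVP plus the class's median, give or take 1.2 kcal/mol, is what to expect at ωB97M-V/def2-TZVP: it held in eight of ten or more of these steps. This step's own sum, 15.2 kcal/mol, misses its barrier at ωB97M-V/def2-TZVP by 0.5 kcal/mol: within the allowance; taken as it is, the barrier at B3LYP-D3(BJ)/def2-SVP misses that at ωB97M-V/def2-TZVP by 3.9 kcal/mol; this step is one of the 100 steps counted.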